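Bonds to make and to change in `C[C:3]#[N+:6][CH2-:1].C/[CH:8]=[CH:7]/C=O>>C[C:3]1=[N:6][CH2:1][C@@H:7](C=O)[C@@H:8]1C`: C3-C8 forms, C1-C7 forms, and C7-C8 drops to a single bond. Nothing breaks outright as drawn.

Now the left side, atom by atom. In `[CH2-:1][N+:6]#[C:3]C`, C3 carries a methyl group and a triple bond to N6. N6 bears the formal plus charge and is joined to C1, a methylene end with the formal minus charge. So C3, N6 and C1 make up a chain of three atoms, and its two carbon ends are the atoms that take on new partners.

In `C/[CH:8]=[CH:7]/C=O`, C7 and C8 share the carbon-carbon double bond. C8 carries a methyl group and C7 carries the formyl group. Note to self: the formyl group is a spectator as drawn, with its carbon-oxygen double bond on both sides of the arrow.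

Which end goes where? C3 pairs with C8, so the two carbons bearing methyl groups end up neighbours. C1 pairs with C7, so the methylene end ends up next to the carbon with the formyl group. Don't swap these when redrawing.

The right side is `C[C:3]1=[N:6][CH2:1][C@@H:7](C=O)[C@@H:8]1C`, which holds a five-membered ring with one nitrogen in it. Walking round: C3 is double-bonded to N6, N6 is joined to C1, C1 to C7, C7 to C8, and C8 back to C3. The triple bond of the left side appears as a double bond on the right, and the formal charges are gone, so the product is neutral as drawn. C7 and C8 each keep one hydrogen and are stereocentres in the drawing. Both new bonds belong to the same step, and at its saddle point the carbonyl of the formyl group is s-trans to the reacting C7-C8 double bond.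

No structure was relaxed in a solvent: each number there rests on single points at the gas-phase geometries and is set against the gas phase; energies are electronic, at B3LYP-D3(BJ)/def2-SVP, the barrier counted from the complex of the two partners; 0.5 kcal/mol or less counts as about the same. The calculation finds a barrier of 4.1 kcal/mol in the gas phase. For acetonitrile, the conductor-like model lowers the barrier by 2.1 kcal/mol; SMD lowers it by 1.1 kcal/mol. For toluene, the conductor-like model lowers the barrier by 1.1 kcal/mol; SMD lowers it by 0.2 kcal/mol: the second counts as about the same as in the gas phase. Of the two solvents in the conductor-like model, acetonitrile gives the lower barrier, by 1.0 kcal/mol. The charges are IAO charges. As drawn, the labelled atoms are the methylene end C1, the nitrogen N6, the methyl-bearing carbon C3 and the double-bond carbons C7 and C8; C3-C8 and C1-C7 form and C7-C8 drops to a single bond. Signs aside, the labelled atoms bear about as much charge at the transition state as at the reactant end of the path: within 0.10 e. In every 100 of the 8,461 steps computed alike whose labelled atoms bear about as much charge, signs aside, at the transition state, within 0.10 e, acetonitrile in the conductor-like model lowers the barrier in 54, raises it in 13 and leaves it about the same in 33: this step belongs to the 54 with the lower barrier; in SMD acetonitrile lowers this step's barrier.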